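Two bonds have to be made in `CSc1ccc([N:6]=[N+:3]=[N-:5])cc1.N#C[C:9](C#N)=[CH2:8]>>CSc1ccc([N:6]2[N:3]=[N:5][CH2:8][C:9]2(C#N)C#N)cc1`: N6-C9 and N5-C8. No bond has to be broken.

As drawn, from left to right, this step is a 1,3-dipolar cycloaddition of an azide to an alkene.

What are the two molecules? One is an aryl azide, `CSc1ccc([N:6]=[N+:3]=[N-:5])cc1`. Its N6 carries a benzene ring, its central nitrogen N3 has a formal positive charge, and its terminal nitrogen N5 has a formal negative charge. Para to N6, the benzene ring bears a methylsulfanyl group. The partner, `[CH2:8]=[C:9](C#N)C#N`, is an alkene with a methylene end, C8, and a carbon, C9, that bears two cyano groups.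

Which atom meets which? N6, the nitrogen that holds the benzene ring, bonds to C9, the carbon with the two cyano groups. N5 bonds to the methylene carbon C8. As drawn, C9 then holds N6, C8 and both cyano groups, while C8 holds N5, C9 and two hydrogens.

What becomes of the multiple bonds at the reacting atoms? N6-N3 drops to a single bond, and C9-C8 drops to a single bond. The formal charges on N3 and N5 are absent from the drawn product.

What does that product look like? In `CSc1ccc([N:6]2[N:3]=[N:5][CH2:8][C:9]2(C#N)C#N)cc1`, a ring of five atoms holds three nitrogens in a row and two carbons, and the one double bond of this ring joins N3 and N5.

The level is B3LYP-D3(BJ)/def2-SVP throughout, and the kind of energy is electronic; every barrier is taken from the separated molecules; a solvent model enters by single points alone, on the geometries optimised in the gas phase.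

From a conductor-like polarizable continuum model of acetonitrile to the SMD (solvation model based on density) continuum model of acetonitrile this step's barrier goes from 9.7 kcal/mol to 8.5 kcal/mol; the shift with the change of model is -1.2 kcal/mol.

With 647 steps of this class counted, the shifts centre on a median of -1.4 kcal/mol, with eight of ten inside -1.7 kcal/mol to -1.0 kcal/mol; this step, itself counted, lies within that span.

Should a further step of the class come up, the barrier in the conductor-like model of acetonitrile less 1.4 kcal/mol serves as the estimate of the one in the SMD model of acetonitrile; that estimate has a margin of 0.4 kcal/mol, the span's greatest distance from the median; the margin is as wide as the shift scatters in the class and says nothing of a model's accuracy.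

For the step at hand, 9.7 kcal/mol less 1.4 kcal/mol gives 8.3 kcal/mol; computed in the SMD model of acetonitrile, the barrier is 8.5 kcal/mol, and that leaves 0.2 kcal/mol, inside the margin; with nothing taken off the gap would be 1.2 kcal/mol. On the same geometries the more reliable ωB97M-V/def2-TZVP puts this step's gas-phase barrier 7.8 kcal/mol higher than B3LYP-D3(BJ)/def2-SVP does.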